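Which bonds have to be made and broken in `C[Si](C)(C)[C:7]1=[CH:6][CH2:9][CH:10]=[CH:8][CH2:5]1>>C[Si](C)(C)[c:7]1[cH:6][cH:9][cH:10][cH:8][cH:5]1.[H][H]`? As drawn, from left to right, this step is a loss of dihydrogen from a cyclohexa-1,4-diene to an arene. One bond has to be made, H9-H5, and two have to be broken, H9-C9 and C5-H5.

Where do those two hydrogens sit? Look at the reactant, `C[Si](C)(C)[C:7]1=[CH:6][CH2:9][CH:10]=[CH:8][CH2:5]1`: you have a six-membered carbon ring, and H9 and H5 stand on its two methylene carbons, C9 and C5. Each of these carbons carries one other hydrogen, and that one stays where it is. What lies between them? Go round the ring from C9 and you meet C6 and C7 on one path, C10 and C8 on the other, and both paths end at C5. The two double bonds of the reactant are C6-C7 and C8-C10. C7 carries the trimethylsilyl group and no hydrogen, while C6, C10 and C8 carry one hydrogen each.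

And the ring bonds? C9-C6, C9-C10, C7-C5 and C5-C8 are single as drawn in the reactant, and each gains double-bond character. C6-C7 and C8-C10 give up their double bonds as drawn and become ring bonds of the arene. No bond to silicon changes.

What is new on the right-hand side? The ring is now the arene ring of `C[Si](C)(C)[c:7]1[cH:6][cH:9][cH:10][cH:8][cH:5]1`, C9 and C5 bear one hydrogen each, and H9 and H5 leave bonded to each other as `[H][H]`.

Counted from the reactant at its lowest located minimum: electronic energies, gas phase, geometries from B3LYP-D3(BJ)/def2-SVP throughout. 47.0 kcal/mol at B3LYP/def2-SVP, 44.7 kcal/mol at B3LYP-D3(BJ)/def2-SVP: this step's barrier moves by -2.3 kcal/mol between the two. Its class, 73 steps computed alike, has a median of -2.3 kcal/mol for that change, with eight of ten from -2.5 kcal/mol to -1.8 kcal/mol: this step lies inside that span. What to allow for on a next step of this class computed alike: 0.5 kcal/mol around the barrier at B3LYP/def2-SVP with the class's median added, as in eight of ten or more of these steps. For this step the sum is 44.7 kcal/mol and the barrier at B3LYP-D3(BJ)/def2-SVP 44.7 kcal/mol: 0.0 kcal/mol apart, within the allowance.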